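Methyl member: `C[C:6]1=[CH:1][CH:2]=[CH:3]C1.FC(F)[CH:9]=[O:5]>>C[C@:6]12C[C@H:3]([CH:2]=[CH:1]1)[O:5][C@H:9]2C(F)F`

Methoxy member: `CO[C:6]1=[CH:1][CH:2]=[CH:3]C1.FC(F)[CH:9]=[O:5]>>CO[C@:6]12C[C@H:3]([CH:2]=[CH:1]1)[O:5][C@H:9]2C(F)F`

Taken from left to right as drawn, each of the two reactions is a hetero-Diels-Alder reaction of a diene with a heterodienophile.

The methyl member and the methoxy member start from the same aldehyde, `FC(F)[CH:9]=[O:5]`: C9 carries a difluoromethyl group and is double-bonded to O5. The other partner on the left-hand side is a five-membered carbon ring with double bonds at C6-C1 and C2-C3 and a methylene linking C3 to C6: `C[C:6]1=[CH:1][CH:2]=[CH:3]C1` in the methyl member, `CO[C:6]1=[CH:1][CH:2]=[CH:3]C1` in the methoxy member. Each right-hand side is a single bicyclic molecule, `C[C@:6]12C[C@H:3]([CH:2]=[CH:1]1)[O:5][C@H:9]2C(F)F` for the methyl member and `CO[C@:6]12C[C@H:3]([CH:2]=[CH:1]1)[O:5][C@H:9]2C(F)F` for the methoxy member. Checking one side against the other, as on any scheme, two bonds stand on the right that the left lacks: C6-C9 and C3-O5. C9-O5 drops to a single bond, as do C6-C1 and C2-C3; C1-C2 rises to a double bond. C6, C1, C2, C3, O5 and C9 now form a six-membered ring, and the methylene bridges C3 and C6. The one group changed is the one on C6: a methyl group in the methyl member, a methoxy group in the methoxy member. On the left-hand side that group sits directly on C6, an end of the C6-C1 double bond. On the right-hand side it sits directly on C6, the carbon that holds the new bond to C9.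

The reaction energies compared are electronic ones, for the gas phase; a difference of 1.0 kcal/mol or less is too close to call; above that, the lower reaction energy is the more negative or less positive one; structures are not part of the comparison: reactants and products are those optimised at B3LYP-D3(BJ)/def2-SVP for both levels; right-hand side less left-hand side, taken between the separate, relaxed molecules of the two sides: that is either member's reaction energy.

The reaction energies at B3LYP-D3(BJ)/def2-SVP are -17.1 kcal/mol (the methyl member) and -11.9 kcal/mol (the methoxy member): a difference of 5.2 kcal/mol, and the methyl member lies lower.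

The methyl member has a reaction energy of -18.1 kcal/mol at ωB97M-V/def2-TZVP, the methoxy member one of -13.8 kcal/mol, so that the methyl member lies 4.3 kcal/mol lower.

Run the methoxy member's reaction forwards and the methyl member's backwards, on paper: the energy of that exchange is the methoxy member's reaction energy less the methyl member's.

The methyl member's reaction energy shifts by -1.0 kcal/mol between B3LYP-D3(BJ)/def2-SVP and ωB97M-V/def2-TZVP; the methoxy member's shifts by -1.9 kcal/mol; the difference reads +5.2 kcal/mol at B3LYP-D3(BJ)/def2-SVP and +4.3 kcal/mol at ωB97M-V/def2-TZVP and so changes by 0.9 kcal/mol.

For 1,499 counted pairs from 1,358 reactions of the class, this change of level shifts a reaction energy by 1.3 kcal/mol and the difference within a pair by 0.5 kcal/mol, median sizes; in eight pairs out of ten the difference changes by at most 1.3 kcal/mol; 1,075 pairs can be ranked at B3LYP-D3(BJ)/def2-SVP, and at ωB97M-V/def2-TZVP the ranking is unchanged in 960, reversed in 2 and lost, as too close, in 113; the pairs counted for the class include this pair.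

If a further pair from the class is to be judged, the difference at ωB97M-V/def2-TZVP can be put equal to the one at B3LYP-D3(BJ)/def2-SVP, a rule that is off by 1.3 kcal/mol or less eight times out of ten; of the 1,075 ranked pairs the ranking survives in 960; a difference changes by 0.5 kcal/mol in the median, a reaction energy on its own shifts by 1.3 kcal/mol: at least twice as much; the counts compare one setting with the other and give no verdict on either level.

For this pair the rule is off by 0.9 kcal/mol, a miss within the 1.3 kcal/mol that covers eight pairs in ten; at B3LYP-D3(BJ)/def2-SVP as at ωB97M-V/def2-TZVP, the lower reaction energy belongs to the methyl member.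

How often such an estimate holds was counted on some computed cases of the class; for further cases it may hold less often.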